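The azide `N#CC[N:6]=[N+:7]=[N-:8]`, azidoacetonitrile, is a chain of three nitrogens. N6 is its substituted end and carries a cyanomethyl group, a methylene carbon that bears a cyano group. N7, in the middle of the chain, has the formal positive charge. N8, the open end, has the formal negative charge and bears no substituent. The partner `[CH2:1]=[C:9](C)CC` is an alkene of five carbons, with its double bond between C1 and C9. C1 is a methylene end with two hydrogens. C9 is the substituted end: it holds a methyl group and an ethyl group and has no hydrogen.

The two molecules join end to end. N6-C1 forms and N8-C9 forms, and in the same step C1-C9 drops to a single bond and N6-N7 drops to a single bond. The three nitrogens and the two alkene carbons thereby close a ring of five atoms. The product `CC[C@@:9]1(C)[CH2:1][N:6](CC#N)[N:7]=[N:8]1` is a triazoline, whose ring runs from C1 through N6, N7, N8 and C9 and back to C1. N7 and N8 are joined by a double bond in this ring, N7 bears no substituent, and the formal charges of the azide are gone. The cyanomethyl group stays on N6, with its cyano group outside the ring. C1 is now a ring methylene. The methyl and ethyl groups both stay on C9, which has four different substituents in the product and is a stereocentre, drawn as one of its two mirror forms.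

46 reactions that we have computed ourselves make up a card of this reaction's class: each, as drawn, a 1,3-dipolar cycloaddition of an azide to an alkene, each with a path that joins its two ends; all of them are computed here along the path that bonds the substituted carbon of the alkene to the terminal nitrogen of the azide, and pair an azide with a 1,1-disubstituted alkene. The level is ωB97M-V/def2-TZVP//B3LYP-D3(BJ)/def2-SVP in the gas phase, the energies are electronic, and a barrier counts from the separated molecules. The card's median barrier is 19.2 kcal/mol, and eight of ten of its barriers lie between 15.7 kcal/mol and 22.0 kcal/mol. Tried on its own members, each left out in turn, the median of the others misses the calculated barrier by 2.5 kcal/mol on the mean; 33% of these estimates lie within two kcal/mol. The card's estimate for this reaction, made without it, comes to 19.2 kcal/mol. Its calculated barrier is 19.3 kcal/mol. That lies inside the span of the card's middle eight tenths. The estimate missed by 0.1 kcal/mol, too low; that is smaller than the card's mean error of 2.5 kcal/mol. At the saddle point, for N6-C1 the card's middle eight tenths run from 2.02 Å to 2.18 Å, the card's estimate is 2.12 Å, the calculated length 2.19 Å; for N8-C9 the card's middle eight tenths run from 2.14 Å to 2.28 Å, the card's estimate is 2.19 Å, the calculated length 2.18 Å. Judged by how far the bond changes have come, the transition state is early.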